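Question: for the step `CC(N[C:5](=O)[OH:8])[CH:3]=O>>CC(N[CH:5]=O)[C:3](=O)[OH:8]`, how high is the barrier, how long are the changing bonds at the saddle point, and where along the path does the transition state lie?

On seeing `CC([CH:3]=O)N[C:5](=O)[OH:8]` and `CC(N[CH:5]=O)[C:3](=O)[OH:8]`, the forecaster pictured a crossed exchange between two carbonyl carbons. It reasoned that a hydrogen would travel like a hydride from the aldehyde carbon to the carbamic acid carbon. It reasoned that the hydroxyl group would travel the opposite way like a hydroxide. The forecaster thought that the nitrogen on C5 should make that carbon a poor place for an incoming hydride. It reasoned that neither of the two partial charges would be steadied without a surrounding medium, and it expected a stiff barrier on that ground. The forecaster judged that the product side should be the more stable one, and it thought that this would pull the transition state toward the reactant side. It argued that the reorganisation of the heavy atoms would keep the saddle point symmetric, so its guess for the position was central. For the geometry the forecaster expected a stretched C3-H3 bond and a C3-O8 contact that would still be long.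

Now the answer from the structures and the calculation. As drawn, four bonds change. C5-H3 forms and C3-O8 forms. C3-H3 breaks and C5-O8 breaks. The reacting atoms C3, H3, C5 and O8 close a ring of four atoms at the transition state.

Geometry comes next, starting with the aldehyde hydrogen. The optimised structures show a C3-H3 distance of 1.12 Å at the reactant end of the path and a C3-H3 distance of 1.27 Å at the transition state. The forecast of 1.35 Å for C3-H3 is 0.08 Å longer than the calculated value and counts as a hit. The hydrogen's new partner is C5, and the saddle point has a C5-H3 distance of 1.65 Å. The hydroxyl oxygen starts from a C5-O8 distance of 1.34 Å at the reactant end of the path and stands at a C5-O8 distance of 1.97 Å at the transition state. On its other side the computed structure has a C3-O8 distance of 1.58 Å. For this oxygen contact, the forecast of 1.90 Å for C3-O8 is 0.32 Å longer than the calculated value.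

How far has each bond come? A convention is needed here: bond orders are Wiberg bond orders in the IAO basis and charges are IAO charges, at B3LYP-D3(BJ)/def2-SVP. For the two bonds to oxygen, C5-O8 has covered 73% of the way to its product bond order at the transition state, and C3-O8 has covered 60% of the way to its product bond order. For the two bonds to hydrogen, C3-H3 has covered 35% of the way to its product bond order, and C5-H3 has covered 26% of the way to its product bond order. Across the ring, C5-O8 is further along than C5-H3 at the transition state, and at the transition state, C3-H3 is less advanced than C3-O8. The overall measure is that on average the four forming and breaking bonds stand at 48% of their change in bond order at the transition state. As to the place of the saddle point on the path, the blind forecast that the transition state would be central holds: the transition state is central.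

The motion at the saddle point belongs to a single imaginary frequency of 739i cm-1. Within that mode, C5-H3 makes up 71% of the stretching of the four forming and breaking bonds in the imaginary mode, and C3-H3 makes up 23% of the stretching of the four forming and breaking bonds in the imaginary mode.

The energies remain. Their convention: what follows is electronic energy at M06-2X/def2-TZVP on geometries from B3LYP-D3(BJ)/def2-SVP in the gas phase wherever nothing else is named, with each barrier counted from the minimum at the reactant end of the path. Between the two ends the calculation finds a reaction energy in electronic energy between the minima at the two ends of the path at M06-2X/def2-TZVP//B3LYP-D3(BJ)/def2-SVP in the gas phase that comes to -5.5 kcal/mol. The climb to the four-atom ring comes out as a barrier of 75.3 kcal/mol in electronic energy above the minimum at the reactant end of the path at M06-2X/def2-TZVP//B3LYP-D3(BJ)/def2-SVP in the gas phase. The blind forecast of 56.0 kcal/mol for the barrier in electronic energy above the minimum at the reactant end of the path at M06-2X/def2-TZVP//B3LYP-D3(BJ)/def2-SVP in the gas phase lies 19.3 kcal/mol under the calculated value.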